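The forecaster could see the structures and the bonds that change; it could see no computed length, charge or energy. Those structures are the place to begin. The step is `C[N:7]=[O:9].O[CH:6]=[O:3]>>C[N:7]1[O:9][CH:6](O)[O:3]1`. Partner A is `C[N:7]=[O:9]`, which bears N7 and O9, and partner B is `[O:3]=[CH:6]O`, which bears O3 and C6. N7 carries a methyl group and is double-bonded to O9, while C6 carries a hydroxyl group and is double-bonded to O3. The drawn product holds a ring of four atoms: N7, O9, C6 and O3. N7-O3 forms, O9-C6 forms, N7-O9 drops to a single bond and C6-O3 drops to a single bond.

From this drawing the forecaster reasoned that the small ring would lie above the separated partners in energy. It expected a late transition state, with both forming bonds already shortened. The forecaster argued that a thermal closure of this kind would have no orbital advantage. It thought that two double bonds would have to be given up while the ring was built. The forecaster judged that these costs would fix the height of the barrier. It reasoned that the lone pairs of O9 would pair with the carbonyl carbon C6. It expected O9-C6 to be the shorter forming bond at the transition state and N7-O3 the longer one.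

A sceptic wants each of these claims tested in turn. Does anything stand between the two ends of the path? The path runs in one stage, and the transition state has a single imaginary frequency of 796i cm-1. Which motion carries the system over the top? N7-O3 makes up 34% of the stretching of the two forming bonds in the imaginary mode, and O9-C6 makes up 66% of the stretching of the two forming bonds in the imaginary mode.

How long are the forming bonds at that point? The path ends with N7-O3 measuring 1.46 Å at the product end of the path, and the optimised structure has N7-O3 measuring 1.85 Å at the transition state. The forecast of 2.02 Å for N7-O3 was 0.17 Å too long. For the second new bond, the path ends with O9-C6 measuring 1.41 Å at the product end of the path, and the same structure has O9-C6 measuring 1.73 Å at the transition state. The forecast of 1.82 Å for O9-C6 was 0.09 Å too long, which counts as a hit.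

A distance still has to be translated into bonding, so what has to be known next is how much of each bond exists. Charges are IAO charges and bond orders are Wiberg bond orders in the IAO basis, at B3LYP-D3(BJ)/def2-SVP. The bond order of N7-O3 at the transition state, 0.54, and that of O9-C6, 0.50, are about the same. The two drawn double bonds stand at an N7-O9 bond order of 1.25 at the transition state and a C6-O3 bond order of 1.21. Do the new bonds move as one? Along the path N7-O3 and O9-C6 change together, and the structure has a synchronicity of 0.97 at the transition state. How far along the way are they? N7-O3 has made 57% of its change in bond order at the transition state, and O9-C6 has made 54% of its change in bond order. The two forming bonds have made 56% of their change in bond order on average. The blind forecast that the transition state would be late does not hold: this is a central transition state.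

What happens to the charges on the way up? Take the oxygen of partner A: the path starts with O9 with a charge of -0.23 e at the reactant end of the path, and the saddle region has O9 with a charge of -0.38 e at the transition state. The carbon of partner B sets C6 with a charge of 0.41 e at the reactant end of the path beside C6 with a charge of 0.47 e at the transition state. Which pair of frontier orbitals lies closer in energy? The gap from the HOMO of partner B to the LUMO of partner A at B3LYP-D3(BJ)/def2-SVP, 5.6 eV, is smaller than the gap from the HOMO of partner A to the LUMO of partner B at B3LYP-D3(BJ)/def2-SVP, 6.1 eV.

Only now can the question of cost be asked, and a cost needs a stated convention: what follows is electronic energy at M06-2X/def2-TZVP on geometries from B3LYP-D3(BJ)/def2-SVP in the gas phase wherever nothing else is named, with each barrier counted from the complex of the two partners. What does it take to bend each partner into its shape at the top? The electronic distortion energy of partner B at B3LYP-D3(BJ)/def2-SVP in the gas phase, 25.2 kcal/mol, is larger than that of partner A, 11.9 kcal/mol. Between the bent partners the calculation finds an electronic interaction energy of 18.3 kcal/mol between the two distorted partners at the transition state at B3LYP-D3(BJ)/def2-SVP in the gas phase. The 11.9 kcal/mol of electronic energy to distort partner A, the 25.2 kcal/mol of electronic energy to distort partner B and the electronic interaction energy of 18.3 kcal/mol between them add up to the barrier of 55.4 kcal/mol in electronic energy above the separated molecules at B3LYP-D3(BJ)/def2-SVP in the gas phase. How do the two ends of the path compare? The step carries a 29.5 kcal/mol reaction energy in electronic energy between the minima at the two ends of the path at M06-2X/def2-TZVP//B3LYP-D3(BJ)/def2-SVP in the gas phase. What remains is the height of the climb itself. The calculation gives a 61.1 kcal/mol barrier in electronic energy above the complex of the two partners at M06-2X/def2-TZVP//B3LYP-D3(BJ)/def2-SVP in the gas phase. The blind forecast of 35.0 kcal/mol for the barrier in electronic energy above the complex of the two partners at M06-2X/def2-TZVP//B3LYP-D3(BJ)/def2-SVP in the gas phase was 26.1 kcal/mol too low.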